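What could the forecaster see, and what not? It saw the structures, the bonds that change, the level and the medium; it saw no number of the calculation. The structures were these: `c1(F)ccccc1COc1ccc(cc1)[C@H]1[N:9](CCC1)[C@H](C(N)=O)C.C[CH2:2][Br:1]>>C[C@@H](C(N)=O)[N@+:9]1([CH2:2]C)CCC[C@H]1c1ccc(OCc2ccccc2F)cc1.[Br-:1]`. The drawing shows an SN2 attack on an alkyl halide by a tertiary amine.

What can be read from the drawing alone? The substrate holds a five-membered ring containing one nitrogen. That nitrogen is N9, and it carries the ring carbon with the aryl group and the side-chain carbon with the methyl and amide groups. C2 is the methylene carbon of the bromoethane and bears Br1. N9-C2 forms and C2-Br1 breaks, and the product is a cation with a positive N9 beside a bromide anion.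

The forecaster reasoned that turning two neutral molecules into a pair of opposite charges would raise the barrier. It thought that the branched neighbours of N9 and the methyl group next to C2 should raise it further. It expected those neighbours to keep N9 from approaching very closely. It expected the carbon-bromine bond to be substantially stretched, since the separated charges would pay back only once the bromide was nearly free. The forecaster reasoned that the hydrogens on the amide nitrogen should reach the departing bromide and lower the barrier noticeably. It judged that these effects had to be balanced against each other.

What has to be known first is the height of the barrier. The origin of both energies and geometries is OrbMol v2, which is a neural network potential. Numbers mean gas-phase electronic energy, counted from the separate molecules, where nothing else is named. The reactants face a 27.7 kcal/mol barrier. The blind forecast of 24.0 kcal/mol for the barrier came out 3.7 kcal/mol too low. The barrier is that of a single starting conformer.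

How straight is the line of attack? The three reacting atoms show an angle N9-C2-Br1 of 156° at the saddle point. The charges and the Wiberg bond orders stem from GFN2-xTB. Has charge moved between the partners? The substrate has given up charge at the saddle point, and the bromoethane has taken up charge at the transition state.

Now the bond that breaks. The bromoethane carries C2-Br1 of length 1.95 Å at the path's reactant end. Beside that value stands C2-Br1 measuring 2.57 Å at the saddle. The guess of 2.60 Å for C2-Br1 ended up 0.03 Å too long. The same bond shows a bond order of 0.50 for C2-Br1.

And the bond that forms? The calculation assigns a bond order of 0.36 for N9-C2. The finished bond has N9-C2 measuring 1.53 Å at the product end of the path. The computed saddle point has N9-C2 measuring 2.03 Å at the saddle point. The guess of 2.05 Å for N9-C2 was 0.02 Å too long. The potential approximates ωB97M-V in def2-TZVPD.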